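Student: In `COC(=O)[CH:4]=[N+:3]=[N-:2].COC[CH:8]=[S:7]>>COC[C@@H:8]1[N:2]=[N:3][C@@H:4](C(=O)OC)[S:7]1`, which bonds have to be made and broken, and what does each reacting atom carry into the step?

Tutor: Two bonds have to be made, C4-S7 and N2-C8, while C4-N3 and S7-C8 each drop to a single bond. As drawn, from left to right, this step is a 1,3-dipolar cycloaddition of a diazo compound to a thiocarbonyl group. The diazo compound is `COC(=O)[CH:4]=[N+:3]=[N-:2]`, methyl diazoacetate, and its chain of three atoms runs C4, N3, N2. C4 carries one hydrogen and the methyl ester group and is double-bonded to N3. N3 bears the formal positive charge, and N2, at the end of the chain, bears the formal negative charge. N3 and N2 are drawn doubly bonded, and the product draws them the same way. The thiocarbonyl compound is `COC[CH:8]=[S:7]`. Its carbon, C8, carries one hydrogen and a methoxymethyl group and is double-bonded to S7, which carries nothing else. The pairing as drawn is crosswise: the carbon end of the diazo chain, C4, joins the sulfur S7, and the nitrogen end, N2, joins the carbon C8. Neither of the two atom pairs with a double bond reduced comes apart: C4 stays joined to N3, and C8 stays joined to S7. At the saddle point the reacting atoms form a ring of five atoms, with the ester carbonyl group s-trans to the C4-N3 bond. The product `COC[C@@H:8]1[N:2]=[N:3][C@@H:4](C(=O)OC)[S:7]1` is a neutral five-membered ring closed by the two new bonds. C4 now bears its hydrogen, the ester group and S7; C8 bears its hydrogen, the methoxymethyl group and N2, and each of these carbons is a stereocentre as drawn. Counted from the separated molecules: electronic energies, gas phase, geometries from B3LYP-D3(BJ)/def2-SVP throughout. 7.9 kcal/mol at M06-2X/def2-TZVP, 6.9 kcal/mol at ωB97M-V/def2-TZVP: this step's barrier moves by -1.0 kcal/mol between the two. Eight of ten of the 34 steps of its class computed alike show a move between -1.7 kcal/mol and -0.5 kcal/mol, with a median of -1.2 kcal/mol: this step lies inside that span. What to allow for on a next step of this class computed alike: 0.7 kcal/mol around the barrier at M06-2X/def2-TZVP with the class's median added, as in eight of ten or more of these steps. For this step too the sum came within the allowance: 6.7 kcal/mol, 0.2 kcal/mol from its barrier at ωB97M-V/def2-TZVP; taken as it is, the barrier at M06-2X/def2-TZVP misses that at ωB97M-V/def2-TZVP by 1.0 kcal/mol; this step is itself among the 34 steps counted.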